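`[cH:6]1[c:4](-[c:8]2[cH:3]c(c(C)c([c:10]2[CH3:2])C)C)[c:9]2c(nc1)n([C@@H](CC)C1CC1)c(=O)c(C)[n:7]2`

We begin with the groups beside the bond C4-C8 in `[cH:6]1[c:4](-[c:8]2[cH:3]c(c(C)c([c:10]2[CH3:2])C)C)[c:9]2c(nc1)n([C@@H](CC)C1CC1)c(=O)c(C)[n:7]2`. Around C4-C8, C10 bears a methyl group, C3 bears a hydrogen, C9 belongs to a fused ring and C6 bears a hydrogen. The motion is the passage of two linked aromatic rings through a common plane. On the board, C8 belongs to a benzene ring lined with methyl groups, C4 belongs to a pyridine ring fused to a pyrazinone ring, and N7 is bonded to C9. Both geometries and energies were produced by a neural network potential, OrbMol v2. In the flat form C9 lines up with C3, and C6 with C10.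

The forecaster looked at this passage and judged the named route to be the gentler of the flat arrangements, with the methyl on C10 sliding past the hydrogen on C6 while the hydrogen on C3 met the lone pair of N7. That contact at N7 struck the forecaster as mild, perhaps even faintly attractive, as N7 carries no hydrogen of its own. The main cost, the forecaster reasoned, lay in the methyl-against-hydrogen clash, as in a biaryl with a lone ortho methyl, together with the relief lost on leaving the twist. The neighbouring methyl on the adjacent ring carbon buttressed the one on C10 and kept it from bending away, and splaying the rings to ease the clash pushed the hydrogen on C3 toward N7, which added a little. Regained conjugation across the bond offset a small part of this, and the side chain on the far ring nitrogen seemed too remote to matter, which left a modest barrier in the forecaster's mind. For the start, the forecaster pictured rings well twisted but short of perpendicular, with the ortho methyl alone setting the angle and the other side almost free of strain.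

Now we turn to the calculated path, and we follow the angle first. The twist about C4-C8 passes from about 65° through 7° in the transition structure to about 65°. On the twist at the start the forecaster gave 61°, which is about 4° too narrow. The torsion angle C9-C4-C8-C10 measures 172° at the saddle. Next we walk along both edges of the passage on the board. On the edge where C9 faces C3, the closest contact at the saddle point is N7···H3 at 2.00 Å, and on the edge where C6 faces C10, the closest contact at the transition state is H6···H2 at 1.84 Å. The hinge itself gets our next look. C4-C8 is 1.49 Å before the turn, 1.51 Å at the transition state and 1.49 Å after the turn, while the angle C6-C4-C8 stays at 121° throughout.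

Now the energies go on the board. Gas-phase electronic energy is meant, counted from the starting minimum. Climbing out of the start, we reach a 16.7 kcal/mol barrier at the transition state. The path was followed from a single initial conformer. The forecast of 7.0 kcal/mol for the barrier proved 9.7 kcal/mol too low. The potential approximates ωB97M-V in def2-TZVPD. We finish with the ends of the path and the limit of our survey. The end lies at 0.1 kcal/mol against the start, which counts as level. A second flat form, C9 beside C10, was left out.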